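The question: what barrier does the step `C1=C2[C@]3([C@@H](C)CC[C@H]3[C@@H]3[C@](C)(CC[C@]13C)C[C@@H:7]([O:9][C:8](=[O:5])C)[C@@H:4](O)[C@@](C)(O)CO)CC[C@@H]2C>>[O:9]=[C:8]([OH:5])C.C1[C@H]2[C@@H]3[C@](CC[C@]3(C)C=C3[C@@]2(CC[C@@H]3C)[C@@H](C)C1)(C/[CH:7]=[C:4](/[C@](CO)(O)C)O)C` have, and what lengths do its changing bonds show at the transition state?

The forecaster could see the structures, the bonds that change, the level and the medium, but it could see no number from the calculation. This is a loss of acetic acid from an acetate.

In the reactant, C7 carries the acetate oxygen O9 and is bonded to C4, which carries H4 and a hydroxyl group. C8 is the acetate carbon, with O5 as its carbonyl oxygen. Between the two sides O5-H4 forms, while O9-C7 and C4-H4 break. C8-O5 drops to a single bond, C8-O9 becomes a double bond, and C7-C4 rises to a double bond. The two further hydroxyl groups of the side chain and the ring system appear unchanged in the larger product.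

The forecaster expected O9-C7 to stretch well ahead of the hydrogen transfer. The forecaster reasoned that C7 would take on carbocation-like character and that the acetate part would take on anionic character. That charge should then draw the proton across. The forecaster reasoned that the secondary centre C7 should give a barrier below that of a primary ester and above that of a tertiary one. The forecaster thought that the hydroxyl on C4 would slightly disfavour positive charge at C7 and would stabilise the developing double bond. The forecaster pictured O9-C7 as strongly stretched at the saddle point. The forecaster pictured H4 roughly between C4 and O5 with a slight lean toward O5.

Now the calculation. OrbMol v2 (a neural network potential) yielded both geometries and energies. The potential was fitted to ωB97M-V with def2-TZVPD. A small network taught on like steps at the potential's target DFT level adjusted the electronic energies and left the geometries unchanged. Gas-phase electronic energy is meant, measured from the reactant-side minimum.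

For the step as a whole, the calculation returns an energy change of 4.1 kcal/mol from the first minimum to the last, with the products still together as one complex. The climb comes out as a barrier of 51.8 kcal/mol. The blind guess of 49.0 kcal/mol for the barrier lay 2.8 kcal/mol too low. The path began from one initial conformer.

Next come the bonds. The Wiberg bond orders stem from GFN2-xTB. The acetate carbon shows C8-O5 with a bond order of 1.43 at the saddle point and C8-O9 with a bond order of 1.49. Between the two carbons of the new double bond stands C7-C4 with a bond order of 1.31.

The bond that breaks at C7 shows O9-C7 with a bond order of 0.25. The computed geometries have O9-C7 measuring 1.45 Å at the start of the path and an O9-C7 distance of 2.12 Å at the saddle. The forecast of 2.10 Å for O9-C7 proved 0.02 Å too short.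

That leaves the hydrogen. On its carbon side the saddle point has C4-H4 with a bond order of 0.52. The geometries on that side have C4-H4 of length 1.10 Å in the path's first minimum and a C4-H4 distance of 1.26 Å at the transition state. On its oxygen side the saddle point has O5-H4 with a bond order of 0.29. The geometries on that side have an O5-H4 separation of 0.98 Å in the path's last minimum and an O5-H4 distance of 1.41 Å at the transition state. The forecast of 1.28 Å for O5-H4 proved 0.13 Å too short. The guess that H4 would lean toward O5 did not hold, as H4 lies nearer C4 at the saddle point. Zero-point energy is left out of the electronic energies, and a hydrogen moves in this step.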